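Which bonds have to be made and broken in `[BH3-:7][NH3+:5].COC[CH:1]=[O:9]>>[BH2:7][NH2:5].COC[CH2:1][OH:9]`?

As drawn, from left to right, this step is a transfer of two hydrogens from an amine borane to a carbonyl group.

B7-H7 breaks and H7-C1 forms: H7 passes from B7 to C1, the carbonyl carbon. H5-N5 breaks and H5-O9 forms: H5 passes from N5 to O9, the carbonyl oxygen.

What sits at these atoms in the reactants? The amine borane `[BH3-:7][NH3+:5]` has three hydrogens on B7 and three on N5, with a formal negative charge on B7 and a formal positive charge on N5. The aldehyde `COC[CH:1]=[O:9]` has one hydrogen on C1 and a methylene group bearing a methoxy group.

What stands on the product side? C1-O9 drops to a single bond. C1 carries two hydrogens in the alcohol `COCCO`. In `[BH2:7][NH2:5]`, B7 and N5 each carry two hydrogens, uncharged as drawn.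

A solvent model enters by single points alone, on the geometries optimised in the gas phase; the level is B3LYP-D3(BJ)/def2-SVP throughout, and the kind of energy is electronic; as its zero a barrier has the separated molecules.

The barrier of this step is 7.4 kcal/mol in a conductor-like polarizable continuum model of acetonitrile, 8.6 kcal/mol in the SMD (solvation model based on density) continuum model of acetonitrile: the change of model shifts the barrier by +1.2 kcal/mol.

Taking the 292 counted steps of the class together, the shifts centre on a median of +1.4 kcal/mol, with eight of ten inside +1.1 kcal/mol to +1.6 kcal/mol; this step belongs to those counted and lies within that span.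

Turning to a further step of this class, add 1.4 kcal/mol to the value in the conductor-like model of acetonitrile, and the result estimates that step's barrier in the SMD model of acetonitrile, the margin being 0.3 kcal/mol (so far does the span reach from its median); the margin is as wide as the shift scatters in the class and says nothing of a model's accuracy.

Worked through for this step, 7.4 kcal/mol plus 1.4 kcal/mol equals 8.8 kcal/mol; the calculation in the SMD model of acetonitrile gives 8.6 kcal/mol; the two lie 0.2 kcal/mol apart, inside the margin; the barrier in the conductor-like model of acetonitrile, left as it is, lies 1.2 kcal/mol from the value computed in the SMD model of acetonitrile.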